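`[H]/[N:6]=[CH:5]\[C:2](=C)[CH:9](O)[CH3:4]`

The ring of atoms in which the bonds change has six members at the saddle point, H4, N6, C5, C2, C9 and C4, in this reaction: `[H]/[N:6]=[CH:5]\[C:2](=C)[CH:9](O)[CH3:4]>>O[CH:9]=[CH2:4].C=[C:2]=[CH:5][NH2:6]`.

The steps of one class all share one pattern of changing bonds between the same elements; in this step a hydrogen-nitrogen bond forms, a carbon-carbon bond breaks, a carbon-hydrogen bond breaks, two carbon-carbon single bonds become double bonds and a carbon-nitrogen double bond becomes a single bond; the members are steps that start from one molecule, taken from a public data set and computed anew. The sorting looks at the changing bonds and at which of them share an atom, at nothing beyond in the molecule; the members hold up to 9 non-hydrogen atoms.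

What is the starting molecule? It is one open chain, an imine. Its nitrogen N6 carries one hydrogen, and its carbon C5 carries one hydrogen and is joined to C2. C2 bears a terminal methylene group through a double bond and is joined to C9 by a single bond. C9 bears a hydroxyl group, a hydrogen and the methyl carbon C4. H4 is one of the three hydrogens on C4.

Which bonds change? The C4-H4 bond breaks and the N6-H4 bond forms. The C9-C2 bond breaks, which leaves two molecules. C9-C4 rises to a double bond, C2-C5 rises to a double bond, and C5-N6 drops to a single bond.

What stands at the product end? One molecule is an enol with its hydroxyl group on C9. The other is an allene with C2 as its middle carbon and an amino group, made from N6, on C5.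

In this class one molecule passes through the saddle point; its barriers here are measured from the minimum at the reactant end of the path, at B3LYP-D3(BJ)/def2-SVP, gas phase, on that level's own geometries and harmonic frequencies. The energy that vibrations keep at absolute zero, the zero-point energy, differs between starting point and saddle point: that difference is added to the electronic barrier. With zero-point energy the barrier of this step reads 64.1 kcal/mol, in electronic energy 69.5 kcal/mol: they differ by the correction, -5.4 kcal/mol. 33 of this class's steps give a median correction of -4.7 kcal/mol; their middle four fifths span -5.4 kcal/mol to -3.7 kcal/mol; the step told here lies at the lower end of that range. An estimate for a further step of the class: its electronic barrier with 4.7 kcal/mol taken off, give or take 1.0 kcal/mol; at least four counted steps in five bear that out. Here: 69.5 kcal/mol less 4.7 kcal/mol leaves 64.8 kcal/mol, against 64.1 kcal/mol computed: 0.7 kcal/mol apart, inside the margin.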